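How high is the barrier when ammonia borane passes two hydrogens to this imine?

Let us begin with the groups on the reacting atoms, as drawn here: `[BH3-:1][NH3+:9].COC(=O)c1ccc([N:5]=[CH2:7])cc1>>[BH2:1][NH2:9].COC(=O)c1ccc([NH:5][CH3:7])cc1`. On the left stands ammonia borane, with the boron B1 joined directly to the nitrogen N9. B1 bears three hydrogens and a formal negative charge, and N9 bears three hydrogens and a formal positive charge. Let us give one hydrogen at each end a name: H1 on B1 and H9 on N9. The other partner is an imine. Its carbon C7 is a methylene end, with two hydrogens of its own and a double bond to N5. N5 bears no hydrogen, and its remaining bond goes to a benzene ring. That ring has a methyl ester group at the para position.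

Now read the right-hand side. N5 holds the former H9 and C7 holds the former H1, so the imine has become a secondary amine with a methyl group on N5. In the drawn product C7 carries three hydrogens and N5 carries one. B1 and N9 keep two hydrogens each, and the drawing shows neither with a formal charge. Follow the pairing with care: the hydrogen from nitrogen goes to nitrogen, and the hydrogen from boron goes to carbon. The ring and the ester group take part in none of these changes. Two bonds form and two break in the same step, and both hydrogens cross between the same two partners. So the question is what it costs to carry both of them across.

No structure was relaxed in a solvent: each number there rests on single points at the gas-phase geometries and is set against the gas phase; energies are electronic, at B3LYP-D3(BJ)/def2-SVP, the barrier counted from the complex of the two partners; 0.5 kcal/mol or less counts as about the same. For this transfer of two hydrogens the calculation gives a barrier of 12.8 kcal/mol in the gas phase. With the conductor-like model, acetonitrile raises the barrier by 2.6 kcal/mol; toluene raises it by 1.5 kcal/mol. With SMD, acetonitrile raises the barrier by 3.2 kcal/mol; toluene raises it by 1.7 kcal/mol. For acetonitrile SMD leaves the barrier 0.6 kcal/mol above the conductor-like model's, the larger of the two gaps between the models. By charge is meant the IAO charge. The named atoms are the boron B1 and the nitrogen N9 of ammonia borane, with H1 on B1 and H9 on N9, and the nitrogen N5 and the carbon C7 of the imine: H9-N5 forms, H1-C7 forms, H9-N9 breaks, B1-H1 breaks, and C7-N5 drops to a single bond. Signs aside, the named atoms bear about as much charge at the transition state as at the reactant end of the path. Of every 100 steps computed alike whose named atoms bear about as much charge, signs aside, at the transition state, acetonitrile in the conductor-like model lowers the barrier in 46, leaves it about the same in 36 and raises it in 18: this step is one of the 18 with the higher barrier; in SMD acetonitrile raises this step's barrier.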